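Which bonds change when this nitrone meets this lactone, and how high is the barrier?

Start from the drawing: `C=CC[N+:4](=[CH2:9])[O-:6].O=C1OC[CH:8]=[CH:1]1>>C=CC[N:4]1[CH2:9][C@H:1]2C(=O)OC[C@H:8]2[O:6]1`. On the left, N4 carries an allyl group, the methylene carbon C9 through a double bond, and O6 through a single bond. N4 bears a formal positive charge and O6 a formal negative one, so C9, N4 and O6 make one connected unit with a charged nitrogen at its centre. The other partner is a five-membered ring that holds an ester group: the carbonyl carbon, the ring oxygen, a methylene carbon, then C8 and C1. C1 stands next to the carbonyl carbon, and C8 stands next to the methylene carbon that carries the ring oxygen. C1 and C8 each bear one hydrogen, and the double bond between them is the only one inside the ring.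

Now read across the arrow. The two ends of the nitrone unit each find a new partner: C9 binds C1, and O6 binds C8. Both new bonds belong to the same step. The two old double bonds are gone on the right: N4 now has three single bonds and no formal charge, and O6 has two single bonds and no formal charge. C1 and C8 have become stereocentres, and the product holds a new five-membered ring of N4, C9, C1, C8 and O6, fused to the lactone. The allyl double bond and the carbonyl group stand unchanged on both sides. At the saddle point the reacting atoms form a ring of five atoms, in an exo arrangement.

How high does the calculation place this saddle point?

No structure was relaxed in a solvent: each number there rests on single points at the gas-phase geometries and is set against the gas phase; energies are electronic, at B3LYP-D3(BJ)/def2-SVP, the barrier counted from the complex of the two partners; 0.5 kcal/mol or less counts as about the same. The calculation arrives at a barrier of 11.6 kcal/mol in the gas phase. In the conductor-like model acetonitrile raises the barrier by 0.4 kcal/mol and toluene raises it by 0.2 kcal/mol: both count as about the same as in the gas phase. In SMD acetonitrile raises the barrier by 0.1 kcal/mol and toluene raises it by 0.2 kcal/mol: both count as about the same as in the gas phase. The conductor-like model and SMD lie within 0.5 kcal/mol of each other in the barrier, for each solvent. The charges are IAO charges. The labelled atoms are N4, C9 and O6 of the nitrone and C1 and C8 of the lactone ring: C9-C1 forms, O6-C8 forms, C9-N4 drops to a single bond and C1-C8 drops to a single bond. At the transition state the labelled atoms bear 0.29 e less charge, signs aside, than at the reactant end of the path. In every 100 steps computed alike whose labelled atoms bear over 0.10 e less charge, signs aside, at the transition state, acetonitrile in the conductor-like model lowers the barrier in 31, raises it in 33 and leaves it about the same in 36: this step belongs to the 36 with about the same barrier; in SMD acetonitrile leaves this step's barrier about the same.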